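`C[C:7](=[O:3])[C:1](C1OCCO1)=[C:8]=[O:10].CO[C:5]#[CH:4]>>CO[c:5]1[o:3][c:7](C)[c:1](C2OCCO2)[c:8](=[O:10])[cH:4]1`

`C[C:7](=[O:3])[C:1](c1cccnc1)=[C:8]=[O:10].CO[C:5]#[CH:4]>>CO[c:5]1[o:3][c:7](C)[c:1](-c2cccnc2)[c:8](=[O:10])[cH:4]1`

The two reactions shown share their class: either one, taken from left to right as drawn, is a [4+2] cycloaddition of an alpha-oxoketene with an alkyne to a 4H-pyran-4-one.

The 1,3-dioxolan-2-yl member and the 3-pyridyl member share the alkyne on the left-hand side, which carries a methoxy group on C5 and a hydrogen on C4. They also share the frame of its partner: C7 bears a methyl group, is double-bonded to O3 and is joined to C1, and C1 is double-bonded to the ketene carbon C8, which is double-bonded to O10. The right-hand side of each is one molecule, a six-membered ring with one oxygen atom in it. The ring runs O3, C5, C4, C8, C1, C7 and back to O3; O10 stands on C8 outside the ring. Two bonds form in both members: O3-C5 and C8-C4. No pair of atoms bonded on the left-hand side stands unbonded on the right-hand side. O3-C7 drops to a single bond, C1-C8 drops to a single bond, and C7-C1 rises to a double bond. C5-C4, drawn as a triple bond on the left-hand side, is drawn as a double bond in the ring. The one group that is changed is the substituent on C1: in the 1,3-dioxolan-2-yl member it is attached through the carbon between its two oxygen atoms, and in the 3-pyridyl member it is the pyridine ring. It stands on C1 on both sides. C1 takes neither new bond, and its bonds to C7 and C8 change. It is next to C8, which takes the new bond to C4, and next to C7, which is bonded to O3.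

For both members the reaction energy is taken between the separate, relaxed molecules of the two sides, right-hand side less left-hand side; at neither level is a structure relaxed again: reactants and products stand as optimised at B3LYP-D3(BJ)/def2-SVP; which member has the lower, that is the more negative, reaction energy is said only for differences above 1.0 kcal/mol; gas phase and electronic energy are common to the four reaction energies.

For the reaction energy at M06-2X/def2-TZVP the calculation returns -71.0 kcal/mol for the 1,3-dioxolan-2-yl member and -71.7 kcal/mol for the 3-pyridyl member, 0.7 kcal/mol from each other: no lower member is named.

The 1,3-dioxolan-2-yl member has a reaction energy of -71.7 kcal/mol at ωB97M-V/def2-TZVP, the 3-pyridyl member one of -73.0 kcal/mol; the difference comes to 1.3 kcal/mol, and the lower value belongs to the 3-pyridyl member.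

The difference, the 3-pyridyl member's reaction energy less the 1,3-dioxolan-2-yl member's, is what a formal exchange would cost or give: the 3-pyridyl member's reaction forwards together with the 1,3-dioxolan-2-yl member's backwards.

The shifts from M06-2X/def2-TZVP to ωB97M-V/def2-TZVP are -0.7 kcal/mol (the 1,3-dioxolan-2-yl member) and -1.3 kcal/mol (the 3-pyridyl member); with its sign, the difference is -0.7 kcal/mol before and -1.3 kcal/mol after the change, 0.6 kcal/mol apart.

From 231 reactions of this class 335 pairs were formed and counted: a reaction energy shifts by 0.5 kcal/mol in the median, a difference by 0.3 kcal/mol (sizes only); eight in ten differences change by 0.6 kcal/mol at most; ranking is possible at M06-2X/def2-TZVP for 215 pairs: at ωB97M-V/def2-TZVP the ranking comes out the same in 203, opposite in none, too close to call in 12; the pairs counted for the class include this pair.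

Given a further pair from this class, estimate the difference at ωB97M-V/def2-TZVP by the one at M06-2X/def2-TZVP; eight times out of ten the two lie within 0.6 kcal/mol; in 203 of the 215 ranked pairs the lower member stays the same; single reaction energies are shifted more, but less than twice as much: 0.5 kcal/mol against 0.3 kcal/mol in the median; the 0.6 kcal/mol reflects how the differences scatter, not how accurate either level is.

This pair: a change of 0.6 kcal/mol in the difference, within the 0.6 kcal/mol that covers eight pairs in ten; the call is too close at M06-2X/def2-TZVP; at ωB97M-V/def2-TZVP the lower reaction energy belongs to the 3-pyridyl member.

How often such an estimate holds was counted on some computed cases of the class; for further cases it may hold less often.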